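The isobutyl member: `CC(C)C/[CH:2]=[CH:8]/[CH2:7][SiH:6](C)C>>CC(C)C[C@H:2]([CH:8]=[CH2:7])[SiH:6](C)C`. The phenyl member: `C[SiH:6](C)[CH2:7]/[CH:8]=[CH:2]/c1ccccc1>>C[SiH:6](C)[C@@H:2](c1ccccc1)[CH:8]=[CH2:7]`. The two reactions drawn here belong to one class: read from left to right, each is a 1,3-silyl shift of an allylsilane.

Shared by both, and worth keeping straight for later: an allyl unit made of C7, C8 and C2, with the double bond between C8 and C2, and a silyl group on the methylene carbon C7. The silicon, Si6, carries one hydrogen and two methyl groups, and all three stay on it from start to finish. Both reactions make the same bond changes. Si6-C2 forms and Si6-C7 breaks, which moves silicon to the opposite end of the allyl unit. C7-C8 rises to a double bond and C8-C2 drops to a single bond.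

The one group that differs sits directly on C2, the carbon that takes up the new bond to silicon. In the isobutyl member it is an isobutyl group, attached through its methylene carbon. In the phenyl member it is a phenyl ring, attached through a ring carbon. Neither group has a bond that forms or breaks.

Each product is a terminal alkene, with C7 now a methylene end. C2 carries four different substituents: hydrogen, the vinyl group, the silyl group and the isobutyl or phenyl group. Each product is drawn as one enantiomer.

Gaps of 1.0 kcal/mol or less are left uncalled; both kinds of energy rest on the geometries computed at B3LYP-D3(BJ)/def2-SVP, and the harmonic frequencies are computed there too; the level B3LYP-D3(BJ)/def2-SVP and the gas phase hold for every barrier here; both members' barriers are counted from the reactant at its lowest located minimum; zero-point-corrected means that the zero-point energy of the harmonic vibrations is added to the electronic energy. The isobutyl member's barrier stands at 51.3 kcal/mol and the phenyl member's at 48.3 kcal/mol in electronic energy; the gap is 3.0 kcal/mol, and the lower barrier is the phenyl member's. For the isobutyl member the barrier in the zero-point-corrected energy is 50.2 kcal/mol, for the phenyl member it is 47.1 kcal/mol: the phenyl member has the lower one, by 3.1 kcal/mol. Going from electronic energy to the zero-point-corrected energy, the barrier of the isobutyl member moves by -1.1 kcal/mol, that of the phenyl member by -1.2 kcal/mol; with its sign, as the phenyl member's barrier less the isobutyl member's, the gap reads -3.0 kcal/mol and then -3.1 kcal/mol: a move of 0.1 kcal/mol. Taking the counted pairs of the class together, 245 pairs of 186 reactions, 1.0 kcal/mol is the median size of a barrier's move and 0.1 kcal/mol that of a gap's; eight of ten gaps move by 0.2 kcal/mol or less; 158 of the pairs have a gap that is called in electronic energy: in the zero-point-corrected energy the order is kept in 152 of these, turned round in none and too close to call in 6; this pair is among those counted. When a further pair of the class is taken up, take the gap in electronic energy as the estimate of the gap in the zero-point-corrected energy, usually to within 0.2 kcal/mol; a single barrier is another matter: its median move, 1.0 kcal/mol, is at least twice the gap's, 0.1 kcal/mol; how true the harmonic treatment is lies outside these numbers. Worked on this pair: a move of 0.1 kcal/mol, within the 0.2 kcal/mol that eight of ten keep; the phenyl member has the lower barrier in electronic energy and in the zero-point-corrected energy alike: the order holds.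

How often such an estimate holds was counted on some computed cases of the class; for further cases it may hold less often.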